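Start with the drawing, and with the groups that sit on the reacting atoms: `COC(=O)C[NH2+:6][BH3-:7].C/[CH:3]=[N:9]/C>>COC(=O)C[NH:6][BH2:7].C[CH2:3][NH:9]C`. As drawn, from left to right, this step is a transfer of two hydrogens from an amine borane to an imine. What do you see on the left? N6 carries H6, a second hydrogen and a methylene group, and that methylene group leads on to a methyl ester; N6 bears a formal plus charge. Its neighbour B7 carries H7 and two other hydrogens, and bears a formal minus charge. What about the imine? C3 carries a methyl group and one hydrogen, N9 carries a methyl group, and the two atoms are joined by a double bond. Which bonds must change? H6 passes from N6 to N9: H6-N6 breaks and H6-N9 forms. H7 passes from B7 to C3: B7-H7 breaks and H7-C3 forms. C3-N9 drops to a single bond. Now look at the right. The boron product carries no formal charges as drawn, with one hydrogen on N6 and two on B7. The other product is an amine: N9 carries the former H6, a methyl group and an ethyl group, whose methylene carbon is C3. The level is B3LYP-D3(BJ)/def2-SVP throughout, and the kind of energy is electronic; a barrier is counted from the separated molecules; no structure was relaxed in a solvent model: each such model acts on the gas-phase geometries as they are. In the gas phase this step's barrier is 6.3 kcal/mol; in a conductor-like polarizable continuum model of toluene it is 10.5 kcal/mol: a change of +4.2 kcal/mol. Among the steps counted for the class, 117 in all, eight of ten shifts lie from +3.7 kcal/mol to +6.1 kcal/mol, around a median of +5.2 kcal/mol; this step is one of the counted; it lies within that span. With a further step of the class in view, add 5.2 kcal/mol to the value in the gas phase, and the result estimates that step's barrier in the conductor-like model of toluene; the margin that goes with the estimate is 1.5 kcal/mol, the span's greatest distance from the median; the margin tells how well the one medium's barrier can stand in for the other's, nothing on the continuum model's accuracy. Worked through for this step, 6.3 kcal/mol plus 5.2 kcal/mol equals 11.5 kcal/mol; in the conductor-like model of toluene the calculation finds 10.5 kcal/mol, so that 1.0 kcal/mol lies between the two, inside the margin; had nothing been added, 4.2 kcal/mol would lie between the two. With the geometries unchanged, a better level, ωB97M-V/def2-TZVP, gives this step a gas-phase barrier of 14.3 kcal/mol.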